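`C=CC[N+:7](=[CH2:1])[O-:8].CO[C:4](C)=[CH2:9]>>C=CC[N:7]1[CH2:1][C@@:4](C)(OC)[CH2:9][O:8]1`

`C=CC[N+:7](=[CH2:1])[O-:8].C[C:4](C(F)(F)F)=[CH2:9]>>C=CC[N:7]1[CH2:1][C@:4](C)(C(F)(F)F)[CH2:9][O:8]1`

As drawn, from left to right, either reaction is a 1,3-dipolar cycloaddition of a nitrone to an alkene.

Single change between the two: the group on C4 of the alkene, a methoxy group in the methoxy member and a trifluoromethyl group in the trifluoromethyl member. The methoxy group is bonded to C4 through its oxygen, the trifluoromethyl group through its carbon. Everything else is shared. The nitrone is the same molecule in both reactions: N7 carries an allyl group, a double bond to the methylene carbon C1, and O8, with the formal positive charge on N7 and the formal negative charge on O8. The alkene partner has the double bond C4-C9, where C9 is a bare methylene end and C4 carries a methyl group beside the varied group. In both reactions two bonds form, C1-C4 and O8-C9. C1-N7 drops to a single bond, and so does C4-C9. Note for later: the varied group stands directly on an atom that gains a bond. Each product is a neutral five-membered ring of N7, C1, C4, C9 and O8, with the allyl group on N7 and, on C4, the methyl group and the member's varied group. The carbon-carbon double bond of the allyl group is drawn unchanged.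

For either member a barrier is the height above the separated molecules; two barriers that lie 1.0 kcal/mol or less apart count as too close to call; no structure is optimised anew for either level: the geometries are those of B3LYP-D3(BJ)/def2-SVP; every barrier below is an electronic energy in the gas phase. The members are compared by their endo transition states, and the exo ones are left out. Endo and exo go by the alkene's methyl group here, and not by its trifluoromethyl or ether group.

At M06-2X/def2-TZVP the barrier is 22.4 kcal/mol for the methoxy member and 13.7 kcal/mol for the trifluoromethyl member; between the two lies a gap of 8.7 kcal/mol, the trifluoromethyl member being the lower.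

The barriers at ωB97M-V/def2-TZVP are 21.6 kcal/mol for the methoxy member and 12.9 kcal/mol for the trifluoromethyl member; the gap is 8.7 kcal/mol, and the lower barrier is the trifluoromethyl member's.

Set against M06-2X/def2-TZVP, ωB97M-V/def2-TZVP moves the methoxy member's barrier by -0.8 kcal/mol and the trifluoromethyl member's by -0.8 kcal/mol; the gap, the trifluoromethyl member's barrier less the methoxy member's, stays at -8.7 kcal/mol: unchanged to the tenth.

With 268 pairs of 330 reactions of this class counted, the median size of a barrier's move is 0.7 kcal/mol, that of a gap's move 0.2 kcal/mol; 0.5 kcal/mol or less is the move of eight gaps in ten; the order that is called at M06-2X/def2-TZVP, in 170 pairs, stands at ωB97M-V/def2-TZVP in 159, is turned round in none and is too close to call in 11; the count takes in this pair too.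

Turning to a further pair of the class, the gap at M06-2X/def2-TZVP carries over to ωB97M-V/def2-TZVP as it is, within 0.5 kcal/mol in eight cases of ten; against a gap's 0.2 kcal/mol, a barrier's own median move is 0.7 kcal/mol: twice as much or more; none of these numbers says how accurate either level is.

Worked on this pair: a move of 0.0 kcal/mol, within the allowance of 0.5 kcal/mol; and the order stands: the lower barrier is the trifluoromethyl member's at M06-2X/def2-TZVP and at ωB97M-V/def2-TZVP.

How often such an estimate holds was counted on some computed cases of the class; for further cases it may hold less often.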